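Student: How far does the barrier of this step differ from level to level: `c1ccc([N-:2][N+:9]#[CH:4])cc1.C[C:5](CC(F)(F)F)=[O:3]>>C[C@@:5]1(CC(F)(F)F)[N:2](c2ccccc2)[N:9]=[CH:4][O:3]1`?

Tutor: Start with the bonds. C4-O3 and N2-C5 are the two that form: C4, the carbon at the end of the chain, takes the carbonyl oxygen O3, and N2, which carries the phenyl ring, takes the carbonyl carbon C5. C4-N9, drawn triple in the reactant, drops to a double bond, and O3-C5 drops to a single bond. C5 keeps its methyl group and the methylene that bears the trifluoromethyl group. As drawn, from left to right, this step is a 1,3-dipolar cycloaddition of a nitrile imine to a carbonyl group. At the saddle point the reacting atoms form a ring of five atoms.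

The saddle point and the minima on both sides were optimised at B3LYP-D3(BJ)/def2-SVP, and every other level is a single point on those geometries. The level is B3LYP-D3(BJ)/def2-SVP in the gas phase, the energies are given in electronic energy and a barrier is counted from the separated molecules, unless something else is named. What does each of the other levels do to the barrier, and in which direction?

Go through the computed values one functional after another. Set against B3LYP-D3(BJ)/def2-SVP, B3LYP/6-31G(d)//B3LYP-D3(BJ)/def2-SVP raises the barrier, counted from the separated molecules, by 8.4 kcal/mol; both barriers are in electronic energy in the gas phase. Staying with that basis set, set against B3LYP-D3(BJ)/def2-SVP, B3LYP-D3(BJ)/6-31G(d)//B3LYP-D3(BJ)/def2-SVP moves the barrier, counted from the separated molecules, by 0.6 kcal/mol: the two values count as about the same; both barriers are in electronic energy in the gas phase. Now a different functional: set against B3LYP-D3(BJ)/def2-SVP, ωB97X-D/6-311+G(d,p)//B3LYP-D3(BJ)/def2-SVP raises the barrier, counted from the separated molecules, by 3.8 kcal/mol; both barriers are in electronic energy in the gas phase. With that functional and a second basis set, set against B3LYP-D3(BJ)/def2-SVP, ωB97X-D/def2-TZVP//B3LYP-D3(BJ)/def2-SVP raises the barrier, counted from the separated molecules, by 6.3 kcal/mol; both barriers are in electronic energy in the gas phase.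

And the barriers themselves, with the geometry's own level at the head of the same order? In the calculation, on the geometries optimised at B3LYP-D3(BJ)/def2-SVP, the saddle point's and those of the minima on both sides, the barrier in electronic energy above the separated molecules in the gas phase comes to 2.6 kcal/mol at B3LYP-D3(BJ)/def2-SVP, 11.0 kcal/mol at B3LYP/6-31G(d), 2.0 kcal/mol at B3LYP-D3(BJ)/6-31G(d), 6.4 kcal/mol at ωB97X-D/6-311+G(d,p) and 8.9 kcal/mol at ωB97X-D/def2-TZVP.

What about the other end of the path, the closed ring `C[C@]1(CC(F)(F)F)OC=NN1c1ccccc1`? Between the two sides of the step, the calculation arrives at a reaction energy of -48.4 kcal/mol between the separate, relaxed molecules of the two sides, in electronic energy at B3LYP-D3(BJ)/def2-SVP in the gas phase. Next comes a reaction energy of -39.6 kcal/mol between the separate, relaxed molecules of the two sides, in electronic energy at B3LYP/6-31G(d)//B3LYP-D3(BJ)/def2-SVP in the gas phase. Then comes a reaction energy of -48.8 kcal/mol between the separate, relaxed molecules of the two sides, in electronic energy at B3LYP-D3(BJ)/6-31G(d)//B3LYP-D3(BJ)/def2-SVP in the gas phase. The different functional brings a reaction energy of -51.2 kcal/mol between the separate, relaxed molecules of the two sides, in electronic energy at ωB97X-D/6-311+G(d,p)//B3LYP-D3(BJ)/def2-SVP in the gas phase, and its second basis set brings a reaction energy of -49.2 kcal/mol between the separate, relaxed molecules of the two sides, in electronic energy at ωB97X-D/def2-TZVP//B3LYP-D3(BJ)/def2-SVP in the gas phase.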